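`C[CH:8](C)[c:5]1[n:3][o:2][c:6](=O)[o:1]1`

The isopropyl group is attached through C8 to C5, and C5 belongs to a ring. As drawn, that ring has five atoms: C5, N3, O2, C6 and O1. N3 and O1 are the ring neighbours of C5, and C6 carries the carbonyl oxygen. On the product side, `C[CH:8](C)[N:3]=[C:5]=[O:1]` has C8 on N3, while C6 and O2 leave as `O=[C:6]=[O:2]`. C8-N3 forms; C8-C5, N3-O2 and C6-O1 break. The isopropyl group has changed its place from carbon to nitrogen, and the ring is gone.

The drawing alone leaves two things open. How high is the saddle point of this step? And how far does that number differ from level to level?

To answer either, a level must be named. The saddle point and the minima on both sides were optimised at B3LYP-D3(BJ)/def2-SVP, and every other level here is a single point on those structures. What follows is electronic energy at B3LYP-D3(BJ)/def2-SVP in the gas phase wherever nothing else is named, with each barrier counted from the reactant at its lowest located minimum. The geometry's own level yields a barrier of 37.2 kcal/mol in electronic energy above the reactant at its lowest located minimum at B3LYP-D3(BJ)/def2-SVP in the gas phase. For the two sides it yields a reaction energy of -40.5 kcal/mol in electronic energy between the separate, relaxed molecules of the two sides at B3LYP-D3(BJ)/def2-SVP in the gas phase.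

What does B3LYP/6-31G(d) make of the same structures? The calculation has a barrier of 37.2 kcal/mol in electronic energy above the reactant at its lowest located minimum at B3LYP/6-31G(d)//B3LYP-D3(BJ)/def2-SVP in the gas phase. The two sides come out at a reaction energy of -39.6 kcal/mol in electronic energy between the separate, relaxed molecules of the two sides at B3LYP/6-31G(d)//B3LYP-D3(BJ)/def2-SVP in the gas phase. Set against B3LYP-D3(BJ)/def2-SVP, B3LYP/6-31G(d)//B3LYP-D3(BJ)/def2-SVP moves the barrier, counted from the reactant at its lowest located minimum, by 0.0 kcal/mol, which counts as about the same, both in electronic energy in the gas phase.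

And B3LYP-D3(BJ)/def2-TZVP? Here the saddle point stands at a barrier of 33.7 kcal/mol in electronic energy above the reactant at its lowest located minimum at B3LYP-D3(BJ)/def2-TZVP//B3LYP-D3(BJ)/def2-SVP in the gas phase, and the two sides at a reaction energy of -44.8 kcal/mol in electronic energy between the separate, relaxed molecules of the two sides at B3LYP-D3(BJ)/def2-TZVP//B3LYP-D3(BJ)/def2-SVP in the gas phase. Set against B3LYP-D3(BJ)/def2-SVP, B3LYP-D3(BJ)/def2-TZVP//B3LYP-D3(BJ)/def2-SVP lowers the barrier, counted from the reactant at its lowest located minimum, by 3.5 kcal/mol, both in electronic energy in the gas phase.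

What remains is two further names. M06-2X/6-31G(d) yields a barrier of 47.9 kcal/mol in electronic energy above the reactant at its lowest located minimum at M06-2X/6-31G(d)//B3LYP-D3(BJ)/def2-SVP in the gas phase, along with a reaction energy of -31.6 kcal/mol in electronic energy between the separate, relaxed molecules of the two sides at M06-2X/6-31G(d)//B3LYP-D3(BJ)/def2-SVP in the gas phase. Set against B3LYP-D3(BJ)/def2-SVP, M06-2X/6-31G(d)//B3LYP-D3(BJ)/def2-SVP raises the barrier, counted from the reactant at its lowest located minimum, by 10.8 kcal/mol, both in electronic energy in the gas phase.

The last single point is ωB97X-D/6-311+G(d,p), with a barrier of 39.3 kcal/mol in electronic energy above the reactant at its lowest located minimum at ωB97X-D/6-311+G(d,p)//B3LYP-D3(BJ)/def2-SVP in the gas phase and a reaction energy of -43.8 kcal/mol in electronic energy between the separate, relaxed molecules of the two sides at ωB97X-D/6-311+G(d,p)//B3LYP-D3(BJ)/def2-SVP in the gas phase. Set against B3LYP-D3(BJ)/def2-SVP, ωB97X-D/6-311+G(d,p)//B3LYP-D3(BJ)/def2-SVP raises the barrier, counted from the reactant at its lowest located minimum, by 2.1 kcal/mol, both in electronic energy in the gas phase.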